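The forecaster thought first of a ring opening: a four-membered ring that would give up one bond and unfold into an open chain. What can be read off the drawings without any guess? The reactant `C[C:4]1=[CH:7][NH:6][C:3]1=O` is a ring of four atoms, N6, C3, C4 and C7, with a methyl group on C4 and an oxygen doubly bonded to C3. The product `[H]/[N:6]=[CH:7]/[C:4](C)=[C:3]=O` is a chain. N6-C3 breaks. C3-C4 rises to a double bond, C4-C7 drops to a single bond, and N6-C7 rises to a double bond.

How high would the climb be? The forecaster reasoned that the compressed ring would push toward opening. It reasoned that two costs would oppose this push. The forecaster judged the breaking bond to be a strong amide bond with some double-bond character. The forecaster argued that the cumulated carbon-carbon-oxygen unit of the product would be high in energy. It thought the methyl group would help only slightly. The forecaster concluded that the product would lie above the reactant, and that the barrier would be set accordingly.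

What would the saddle point look like? The forecaster inferred that a transition state leading to a costly product should be late. It expected the breaking bond to be well stretched there, though short of the nonbonded separation of the product.

The energies are electronic energies at B3LYP-D3/TZVP in the gas phase, each side as the set optimised it: the energies and the saddle point come from the RGD1 data set, which assigned the saddle point to this reaction with a trained classifier and reports no path followed from it at a DFT level. Ours are the bond orders (Wiberg, IAO basis) and the IAO charges, at B3LYP-D3(BJ)/def2-SVP on the set's geometries.

What has to be known first is the distance between the two atoms that part. The optimised saddle point has N6-C3 at 1.89 Å at the transition state. The forecast of 2.02 Å for N6-C3 is 0.13 Å longer than the calculated value and counts as a hit.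

A length alone says nothing of how much bonding remains. The analysis assigns a bond order of 0.52 for N6-C3. The other three bonds of the four-membered ring of reacting atoms are the next to ask about; they show a bond order of 1.24 for C3-C4, a bond order of 1.35 for C4-C7 and a bond order of 1.45 for N6-C7. How far has the breaking bond come, set against its values on the two sides? N6-C3 stands at 55% of its change in bond order. On where the saddle point stands between the two sides, the blind forecast that the transition state would be late does not hold: this is a central transition state.

Now the energies, and the balance of the two sides comes before the climb. The opening has a reaction energy that comes to -11.8 kcal/mol. At this level, the blind forecast that the product would lie above the reactant does not hold. For the way back, ring closure meets a reverse barrier of 20.5 kcal/mol above the product. What remains is the height in the forward direction, for which the calculation gives an 8.7 kcal/mol barrier above the reactant. As to that height, the blind forecast of 32.0 kcal/mol for the barrier lies 23.3 kcal/mol over the calculated value.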